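Begin at the reactant end of the path, before any bond has started to change. Here is the reaction as drawn: `C[C@@H:1]1[C:6](=[O:2])[CH2:3][CH:9]=[C:5]1c1cccc([N+](=O)[O-])c1>>C/[CH:1]=[C:5](\c1cccc([N+](=O)[O-])c1)[CH:9]=[CH2:3].[C-:6]#[O+:2]`. The step drawn here, read from left to right, is a cheletropic loss of carbon monoxide from a cyclic ketone to a diene.

What do you have in the reactant? Walk round its ring with me: C1, C6, C3, C9, C5, and back to C1. That makes five ring atoms, all of them carbon. C6 is the ketone carbon, double-bonded to O2. On one side of it stands C1, which carries a methyl group and one hydrogen and is drawn as a stereocentre. On the other side stands C3, a methylene carbon with two hydrogens. C9 carries one hydrogen and is double-bonded to C5. And C5? It bears the aryl group, a benzene ring with a nitro group in the meta position, and it is joined to C1, which closes the ring.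

Now, what happens to C6? C1-C6 breaks, and C3-C6 breaks, in the same step. That carbon leaves with O2 as carbon monoxide. C6-O2 rises to a triple bond, drawn with a negative formal charge on C6 and a positive one on O2.

What becomes of the four carbons left behind? C1-C5 rises to a double bond. C9-C3 rises to a double bond. C5-C9 drops to a single bond. You now have an open chain, C1, C5, C9, C3, with two double bonds.

Do any hydrogens move? None do: each carbon keeps the hydrogens it had. In the diene, C1 is a carbon of a double bond, with its one hydrogen and its methyl group, and C3 is a methylene end. C5 stands in the double bond to C9 in the reactant and in the double bond to C1 in the diene, and it bears the aryl group at both ends of the path.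

Count the changes once more: two bonds break, no bond forms between atoms that stood apart, and four bonds change their order.

At B3LYP-D3(BJ)/def2-SVP in the gas phase: electronic energies, counted from the minimum at the reactant end of the path; a bond's progress is the share made of its change in Wiberg bond order between the path's two ends. The barrier comes to 53.4 kcal/mol, the reaction energy to +29.2 kcal/mol. The saddle point has C1-C6 at 2.10 Å (bond order 0.41) and C3-C6 at 2.13 Å (bond order 0.40). At the saddle point the two breaking bonds have come 58% of their way on the mean; its class, 333 steps computed alike, has a median of 58%, with eight of ten from 56% to 60%: this step lies inside that span. Cut in two at their median reaction energy, +28.4 kcal/mol, these steps stand so: the less uphill half has its saddle points at a median of 57%, the other half at 58%: within a point of each other: in this class the two halves do not part; this step is of the more uphill half. From class to class: of the 87 classes computed alike, the third whose median reaction energies are the most downhill (-107.9 kcal/mol to -31.5 kcal/mol) has its classes' saddle points at a median of 27%, the middle third 39%, the third at the uphill end (-9.5 kcal/mol to +39.7 kcal/mol) 51%; this step's class, at +28.4 kcal/mol, is of the last third; for related steps textbooks know this direction, the more downhill the earlier the saddle point, as the Hammond postulate. Within 2 points of the median of this step's class: there lie eight of ten or more of its steps, and so much a next step of the class has to allow for.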